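Which groups sit on or next to the reacting atoms of `CO[B:9](OC)[CH2:4][CH:2]=[CH2:1].FC[CH:6]=[O:3]>>CO[B:9](OC)[O:3][C@@H:6](CF)[CH2:1][CH:2]=[CH2:4]`?

The step drawn here, read from left to right, is an allylboration of an aldehyde.

On the boron side, `[CH2:1]=[CH:2][CH2:4][B:9](OC)OC` is dimethyl allylboronate. Boron B9 bears two methoxy groups and is bonded to C4, the methylene carbon of the allyl chain. C4 stands next to C2, and C2 is double-bonded to the terminal methylene carbon C1.

What does the other partner bring? `[O:3]=[CH:6]CF` is fluoroacetaldehyde. Its carbonyl carbon C6, double-bonded to O3, bears a hydrogen and a fluoromethyl group, and the fluorine sits on the carbon next to C6.

What stands on the product side? Two molecules have become one, `[CH2:4]=[CH:2][CH2:1][C@H:6](CF)[O:3][B:9](OC)OC`, a borate ester. As drawn, C6 is now a stereocentre, carrying a hydrogen, the fluoromethyl group, O3 and the allyl chain.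

Which bonds are new and which are gone? Two bonds form: C1-C6 joins the terminal carbon of the allyl chain to the carbonyl carbon, and B9-O3 joins boron to the carbonyl oxygen. One bond breaks: C4-B9.

What becomes of the double bonds? O3-C6 drops to a single bond and C1-C2 drops to a single bond, while C2-C4 rises to a double bond, with C4 as the new terminal methylene carbon.

The geometries, the harmonic frequencies and the energies all come from one level, B3LYP-D3(BJ)/def2-SVP in the gas phase; a reaction energy here is the product side's energy less the reactant side's, taken between the separate, relaxed molecules of the two sides; in this class two molecules become one; free energies are for ideal gases at 298.15 K, each species at 1 atm.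

The electronic reaction energy of this step, -49.2 kcal/mol, becomes -32.3 kcal/mol in free energy: the correction amounts to +16.9 kcal/mol.

By itself the entropy term is +13.2 kcal/mol: of two molecules' translation and rotation only one molecule's is left in the product; the rest of the correction, +3.7 kcal/mol, is zero-point energy and thermal enthalpy.

Class aside, over 22,021 computed steps in which two molecules become one, none larger than 28 non-hydrogen atoms, around a median of +18.1 kcal/mol, four in five of the corrections lie from +16.1 kcal/mol to +19.7 kcal/mol; for a step whose class is not counted, that gives: electronic reaction energy plus 18.1 kcal/mol, margin 2.0 kcal/mol. That margin comes from the classes counted, most of them cycloadditions, and does not hold for every class: many steps that join two molecules add only about 15 kcal/mol.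

For the 98 steps counted in this class alone the correction has a median of +16.9 kcal/mol and spans +15.9 kcal/mol to +18.5 kcal/mol in four cases of five; this step's own correction lies inside that range.

With the class known, add 16.9 kcal/mol to a further step's electronic reaction energy to get the one in free energy, with a margin of 1.6 kcal/mol, as far as that range reaches from the median; such a margin covers the correction alone and says nothing of how accurate either reaction energy is.

Worked on this step, the rule by the count of molecules gives -31.1 kcal/mol; computed: -32.3 kcal/mol; 1.2 kcal/mol apart, inside the count's margin of 2.0 kcal/mol.

With the class's median, -49.2 kcal/mol plus 16.9 kcal/mol, the estimate for this step, -32.3 kcal/mol, meets the computed value to the tenth; the nearer estimate is the class's.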